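On the board we have the first reaction, `CC1([CH3:2])NC[C:4]1=[O:5]>>C[C@@]12NC[C@:4]1([OH:5])[CH2:2]2`, and the second reaction, `[H]/N=[CH:1]/[N:3](N)N[C:10](O)=[O:11]>>[H]/N=[CH:1]/[O:11][C:10]1(O)N[N:3]1N`, and we begin with the bonds that form or break in each.

The first reaction has two bonds forming and one breaking. C2-C4 forms between a methyl carbon and the carbonyl carbon, O5-H2 forms at the carbonyl oxygen, and C2-H2 breaks at that same methyl carbon. C4-O5 drops to a single bond.

The second reaction also has two bonds forming and one breaking. N3-C10 forms between a nitrogen and the carbonyl carbon, C1-O11 forms between the imine carbon and the carbonyl oxygen, and N3-C1 breaks between that imine carbon and that same nitrogen. C10-O11 drops to a single bond.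

Now we look at the molecules that carry these bonds. The reactant of the first reaction, `CC1([CH3:2])NC[C:4]1=[O:5]`, is a four-membered ring of three carbons and one nitrogen. On one side of the ring nitrogen stands a carbon with two methyl groups, and C2 is one of those methyl carbons. On the other side stands a methylene, and that methylene is bonded to C4, the carbonyl carbon. C4 in turn is bonded to the carbon with the methyl groups. We have a cyclic ketone with an amine nitrogen in its ring. The hydrogens sit on the two methyl groups, on the methylene and on the ring nitrogen, and H2 is a hydrogen of the methyl group at C2.

In the product, `C[C@@]12NC[C@:4]1([OH:5])[CH2:2]2`, C2 is a ring methylene. It is bonded to C4 and to the carbon that has held it all along, and these three carbons make a three-membered ring. That ring shares one carbon-carbon bond with the original four-membered ring, and the result is a fused bicycle. C4 now bears a hydroxyl group made of O5 and the former H2, the other methyl group stays where it was, and the carbonyl group is gone.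

The reactant of the second reaction, `[H]/N=[CH:1]/[N:3](N)N[C:10](O)=[O:11]`, is an open chain with four nitrogens and two carbons. At one end stands an imine: C1 carries a hydrogen and is doubly bonded to a nitrogen that bears a hydrogen of its own. C1 is bonded to N3. N3 carries an amino group and a further nitrogen with a hydrogen on it, and that nitrogen is bonded to C10. C10 carries a hydroxyl group and the doubly bonded O11.

In the product, `[H]/N=[CH:1]/[O:11][C:10]1(O)N[N:3]1N`, N3 is bonded to C10, and with the nitrogen between them they make a three-membered ring of two nitrogens and one carbon. The imine is still there, but C1 now hangs on O11, and O11 is singly bonded to the ring carbon C10. The amino group stays on N3 and the hydroxyl group stays on C10.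

Each reaction has its reacting atoms in a ring of four atoms at the transition state. In the ketone these are C2, C4, O5 and H2. In the open chain they are N3, C10, O11 and C1.

Reading across the two drawings, we see one shared plan. Each starts from a carbonyl group, and each ends with that carbonyl carbon in a three-membered ring and its oxygen singly bonded. The atom that arrives on the oxygen comes off the very atom that bonds to the carbonyl carbon. What arrives is a hydrogen in the ketone and the imine carbon in the open chain. The ketone starts with a ring and the chain starts open, and the new three-membered ring is all carbon in the one and mostly nitrogen in the other.

Side by side on the board, in the first reaction a hydrogen is among the atoms whose bonds form or break, in the second reaction none is; both start from one molecule and end as one; the two are paired because their electronic barriers lie within 5.0 kcal/mol, their heavy atoms within three, they share no molecule and are not of one class.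

The level is ωB97M-V/def2-TZVP on geometries from B3LYP-D3(BJ)/def2-SVP in the gas phase throughout; each barrier is counted from the minimum at the reactant end of the path. Temperature 298.15 K; zero-point and thermal terms from a frequency calculation at B3LYP-D3(BJ)/def2-SVP.

The barrier of the first reaction, kind by kind, in kcal/mol: 92.7 (electronic energy), 88.9 (with zero-point energy), 88.4 (enthalpy), 89.5 (free energy, harmonic, 1 atm), 89.5 (free energy, low modes after Grimme, 1 M). The barrier of the second reaction, kind by kind, in kcal/mol: 92.7 (electronic energy), 89.9 (with zero-point energy), 89.5 (enthalpy), 90.9 (free energy, harmonic, 1 atm), 90.6 (free energy, low modes after Grimme, 1 M).

Moving the standard state from 1 atm to 1 M leaves both free-energy barriers as they are: in each reaction one species goes in and one saddle point comes out. The low modes' treatment after Grimme moves the first reaction's barrier by about -0.1 and the second's by about -0.3 kcal/mol in the last step, apart from the standard state.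

The two barriers, within 1.0 kcal/mol of each other in electronic energy, lie 1.1 kcal/mol apart in free energy (low modes after Grimme, 1 M), the second reaction's the higher. Zero-point energy changes the first reaction's barrier less the second's by -1.0, the step to enthalpy by -0.1, the step to free energy by -0.3 and the last step by +0.3 kcal/mol: -1.1 kcal/mol in all, from 0.0 kcal/mol in electronic energy to -1.1 kcal/mol in free energy (low modes after Grimme, 1 M); a plus raises the first reaction's barrier against the second's. No other step moves the gap as far as zero-point energy does; that step leads in 74 of every 100 pairs of this kind (a hydrogen at the changing bonds in one reaction alone; both from one molecule to one) chosen as this one is, computed alike, in which one step leads at all. With zero-point energy the first reaction's barrier changes by -3.8 and the second reaction's by -2.8 kcal/mol: the lower step is the first reaction's.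

C2-H2 sits on a methyl group of the ring ketone, at the ring carbon next to the nitrogen. Before anything changes the first reaction has nine bonds to hydrogen as drawn, the second six. The first reaction has nine modes above 2,500 cm-1 in the reactant and eight at the saddle point; the second has six and six; in both the first count equals the number of bonds to hydrogen atoms; C2-H2, the one bond to hydrogen that breaks in the first reaction, stands beside one such mode that is missing at its saddle point; the second reaction has no bond to hydrogen that breaks and keeps every such mode. Of the two zero-point steps the modes above 2,500 cm-1 give -4.2 in the first reaction and -0.2 kcal/mol in the second, the lower in the first reaction; all other modes together give +0.4 in the first and -2.6 kcal/mol in the second. In this pair, as in 79 of 100 of its kind, the lower zero-point step is that of the reaction with a hydrogen among the atoms whose bonds form or break; here every pair of the kind is counted, whichever step leads, and only the two zero-point steps are compared. Stretches of bonds to hydrogen make up the modes above 2,500 cm-1; the first reaction's saddle point has one such stretch fewer than the reactant, that of the bond to hydrogen that breaks, and that stretch's zero-point energy comes off the barrier; the modes above 2,500 cm-1 put 4.0 kcal/mol between the two zero-point steps, and all other modes together close 3.0 kcal/mol of that gap again.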